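Which bonds have to be made and broken in `CC[C:7](=[O:2])/[C:3](Cl)=[C:8](/C)[O:1][C:6](C)=O>>CC/[C:7]([O:2][C:6](C)=O)=[C:3](\Cl)[C:8](C)=[O:1]`? The step drawn here, read from left to right, is a 1,5-shift of an acyl group between the two oxygens of an enol ester of a 1,3-dicarbonyl compound. The bond to be made is O2-C6 and the bond to be broken is O1-C6. One bond forms and one bond breaks, and C6 is an end of both.

What does the reactant look like around these atoms? In `CC[C:7](=[O:2])/[C:3](Cl)=[C:8](/C)[O:1][C:6](C)=O` the acyl group is an acetyl group: C6 bears a methyl group and its own carbonyl oxygen, and it is joined to O1. O1 is the ester oxygen on C8, and C8 also bears a methyl group. C8 is double-bonded to C3, and C3 bears a chlorine atom. C3 is joined to C7, a ketone carbon that bears an ethyl group and is double-bonded to O2.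

What does the product look like around the same atoms? In `CC/[C:7]([O:2][C:6](C)=O)=[C:3](\Cl)[C:8](C)=[O:1]` the acetyl group stands on O2, and O2 is now the ester oxygen on C7. C7 still bears the ethyl group and is double-bonded to C3. C3 still bears the chlorine atom. C8 is now a ketone carbon, with its methyl group and a double bond to O1.

What happens to the chain between the two oxygens? Four bonds of that chain change, and none of them is made or broken outright. O2-C7 drops to a single bond. C7-C3 rises to a double bond. C3-C8 drops to a single bond. C8-O1 rises to a double bond. Read along the chain from O2 to O1, the double bonds have changed places.

Are the two ends of the step the same molecule? They are two different isomers. The acetyl group leaves the oxygen of the carbon with the methyl group and arrives at the oxygen of the carbon with the ethyl group. The chlorine atom stays on C3, the central carbon of the chain, at both ends.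

Where on its path does the saddle point of this step lie, and where does that place the step among its like?

How far a bond has come means the share that it has made of its change in Wiberg bond order between the path's two ends; energies are electronic, at B3LYP-D3(BJ)/def2-SVP, in the gas phase, counted from the minimum at the reactant end of the path. This step's barrier is 11.7 kcal/mol and its reaction energy -1.1 kcal/mol. At the saddle point O2-C6 measures 1.76 Å (bond order 0.45) and O1-C6 measures 1.74 Å (bond order 0.47). The 73 steps of its class, computed alike, have a median of 50% for how far the two forming and breaking bonds have come at the saddle point, and eight of ten lie between 49% and 51%; here it is 49% on the mean: this step lies at the lower edge of that span, within a point of its end. These steps split at their median reaction energy, +0.3 kcal/mol: the half with the lower reaction energies has its saddle points at a median of 50%, the other half at 51%: within a point of each other: in this class the two halves do not part; this step is of the half with the lower reaction energies. Three classes, computed alike and ordered by their median reaction energies, each with that median and, behind it, the median of how far the bonds have come at its saddle points: a 1,3-dipolar cycloaddition of a nitrile imine to an alkene, 273 steps: -56.0 kcal/mol, 23%; a [3,3]-sigmatropic rearrangement of an allylic cyanate or thiocyanate to an isocyanate or isothiocyanate, 162 steps: -29.8 kcal/mol, 38%; this step's class, 73 steps: +0.3 kcal/mol, 50%. Eight of ten or more of the steps of this step's class keep within one point of its median; allow for as much on a next step of the class.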